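Student: how close can somebody get to the transition state of this fragmentation who sees only the drawn structures?

The forecaster had the structures in view, the list of bonds that change, the level and the medium. It had no energy, no length and no bond order from the calculation. The reaction is `N#C[C:4](=O)[CH2:1][CH3:9]>>[CH2:9]=[CH2:1].N#C[CH:4]=O`. The reactant `[CH3:9][CH2:1][C:4](=O)C#N` carries a cyano group and an ethyl group on the carbonyl carbon C4. In the ethyl group C1 is the methylene carbon joined to C4, and C9 is the methyl carbon that carries H9. Reading the two sides against each other, C9-H9 breaks, C4-H9 forms and C1-C4 breaks. C1-C9 rises to a double bond, and the products are `[CH2:9]=[CH2:1]` and `N#C[CH:4]=O`. The reacting atoms C4, C1, C9 and H9 make up a ring of four atoms at the saddle point.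

From that ring the forecaster reasoned that a hydrogen handed across four centres should be intrinsically costly. It thought that the cyano group on C4 would make this carbon a readier taker of the hydrogen, and that this should take something off the barrier. The forecaster judged that the bonds given up would be worth more than the bonds made, so that the step should cost energy. It inferred that the transition state would therefore lie toward the product side. In such a structure C1-C4 was expected to be stretched beyond ordinary bonding. H9 was expected to stand roughly midway between its two carbons, leaning toward C4, with C9-H9 clearly elongated. The forecaster concluded that cost of the ring, cost of the reaction and help from the cyano group should combine into its figure for the barrier.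

Now to the optimised structures, taking the hydrogen's old bond as the starting point. The reactant end has C9-H9 at 1.10 Å at the reactant end of the path, and the saddle point has C9-H9 at 1.58 Å at the transition state. For this distance, the forecast of 1.45 Å for C9-H9 is 0.13 Å shorter than the calculated value and counts as a hit. The hydrogen's new partner is C4, and here C4-H9 at the transition state, 1.26 Å, is shorter than C9-H9, 1.58 Å. The carbon-carbon bond that has to go starts with C1-C4 at 1.51 Å at the reactant end of the path and is found with C1-C4 at 1.84 Å at the transition state. The forecast of 2.15 Å for C1-C4 is 0.31 Å longer than the calculated value.

How far the bonds have come is a matter of bond orders, and by bond order is meant the Wiberg bond order in the IAO basis, by charge the IAO charge, at B3LYP-D3(BJ)/def2-SVP. By that count C9-H9 has covered 73% of the way to its product bond order at the transition state, while C1-C4 has covered 45% of the way to its product bond order. Over the whole set, the three forming and breaking bonds have made 60% of their change in bond order on average. On the place of the saddle point along the path, the blind forecast that the transition state would be late holds: this is a late transition state.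

The energy remains. A word on conventions: what follows is electronic energy at M06-2X/def2-TZVP on geometries from B3LYP-D3(BJ)/def2-SVP in the gas phase wherever nothing else is named, with each barrier counted from the minimum at the reactant end of the path. The climb comes out as a barrier of 86.1 kcal/mol in electronic energy above the minimum at the reactant end of the path at M06-2X/def2-TZVP//B3LYP-D3(BJ)/def2-SVP in the gas phase. Set against this number, the blind forecast of 78.0 kcal/mol for the barrier in electronic energy above the minimum at the reactant end of the path at M06-2X/def2-TZVP//B3LYP-D3(BJ)/def2-SVP in the gas phase lies 8.1 kcal/mol under the calculated value.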